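How far along its path does the saddle point of this step lie, and where does that stand among steps of its kind?

Begin with the ring of atoms in which the bonds change, and read it from the reaction as drawn: `CS[C:5](=[S:8])[O:2][C@@H:1]1CC[CH2:4]1>>CS[C:5]([SH:8])=[O:2].C1C[CH:4]=[CH:1]1`. At the saddle point, the reacting atoms form a ring of six atoms: C1, O2, C5, S8, H4 and C4. The step drawn here, read from left to right, is a Chugaev elimination.

Now take the molecules one at a time. The reactant, `CS[C:5](=[S:8])[O:2][CH:1]1CC[CH2:4]1`, has a central carbon, C5, which bears three groups: a methylthio group, a sulfur S8 joined by a double bond, and an oxygen O2 joined by a single bond. O2 leads on to C1, a member of a four-membered ring made of carbon alone. C1 bears O2 and one hydrogen, and its two ring neighbours are C4 and a methylene group. C4 is itself a ring methylene carbon, and one of its two hydrogens is named H4. The remaining two ring carbons are unlabelled methylene groups, and they stay as drawn on both sides of the reaction.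

Two molecules come out. One is `CS[C:5](=[O:2])[SH:8]`, in which C5 keeps its methylthio group, holds O2 by a double bond and holds S8 by a single bond, with the former H4 now on S8. The other is cyclobutene, `[CH:4]1=[CH:1]CC1`, which keeps the four-membered ring and has its double bond between C1 and C4.

Here is the account of the bonds. One bond forms and two break. H4-S8 forms, as the new bond to hydrogen. H4-C4 breaks, and C1-O2 breaks, which parts the ring from the oxygen. Three further bonds change their order. C4-C1 rises to a double bond inside the ring. O2-C5 rises to a double bond as well. C5-S8 drops to a single bond. The methylthio group on C5 stands outside the ring of reacting atoms, and so do the two unlabelled methylene groups.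

Energies are electronic, at B3LYP-D3(BJ)/def2-SVP in the gas phase, counted from the minimum at the reactant end of the path; how far a bond has come means the share made of its change in Wiberg bond order between the path's two ends. 35.3 kcal/mol is the barrier, +11.1 kcal/mol the reaction energy. The saddle point has H4-S8 at 1.80 Å (bond order 0.33), H4-C4 at 1.24 Å (bond order 0.58) and C1-O2 at 2.14 Å (bond order 0.26). There the three forming and breaking bonds have come 48% of their way on the mean; in its class, 42 steps computed alike, the median is 45% and eight of ten lie between 40% and 50%: this step lies inside that span. Cut in two at their median reaction energy, +2.6 kcal/mol, these steps part so: the half with the lower reaction energies has its saddle points at a median of 41%, the other half at 48%: in this class the bonds have come less far at the saddle points of the steps with the lower reaction energies; this step is of the half with the higher reaction energies. Beside two other classes computed alike, from the most downhill on, each with its median reaction energy and the median of how far the bonds have come at its saddle points: 1,461 steps of the kind a 1,3-dipolar cycloaddition of a nitrile oxide to an alkene: -34.6 kcal/mol, 26%; 36 steps of the kind a transfer of two hydrogens from an amine borane to an imine: -19.1 kcal/mol, 38%; this step's own class, 42 steps: +2.6 kcal/mol, 45%. Eight of ten or more of the steps of this step's class keep within 5 points of its median; allow for as much on a next step of the class; less far the lower that next step's reaction energy. At the more reliable ωB97M-V/def2-TZVP the median reaction energy for the 1,3-dipolar cycloaddition of a nitrile oxide to an alkene would be about -45 kcal/mol in place of -34.6 kcal/mol.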